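The bonds first. Reading `N#C[C:6]#[N+:8][N-:9]c1ccccc1.COC[C:4]#[N:1]>>COC[c:4]1[n:9](-c2ccccc2)[n:8][c:6](C#N)[n:1]1`, I have to make two: C6-N1 and N9-C4. No bond breaks in the drawing. C6-N8 is drawn triple on the left, and N1-C4 too. N8-N9 joins the positively charged nitrogen to the one bearing the phenyl group. On the right, all of these atoms sit in one ring of five: C4, N9, N8, C6, N1. C6 keeps its cyano group. N9 keeps the phenyl group. C4 keeps the methoxymethyl chain. The step drawn here, read from left to right, is a 1,3-dipolar cycloaddition of a nitrile imine to a cyano group.

Now my questions. How high is the climb to the saddle point? Is that one number or several? Which kind of energy am I quoting, and from which zero? I pin down my setting. The setting, unless another is named: electronic energy, ωB97M-V/def2-TZVP//B3LYP-D3(BJ)/def2-SVP, the gas phase, with a barrier measured from the separated molecules. The calculation gives a barrier of 5.6 kcal/mol in electronic energy above the separated molecules at ωB97M-V/def2-TZVP//B3LYP-D3(BJ)/def2-SVP in the gas phase. That is my starting number.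

Now I walk through the kinds of energy, one at a time. Zero-point energy is the first addition, and with it the step has a barrier of 6.2 kcal/mol in electronic energy with zero-point energy above the separated molecules at ωB97M-V/def2-TZVP//B3LYP-D3(BJ)/def2-SVP in the gas phase. Enthalpy comes next, and I write down a barrier of 5.9 kcal/mol in enthalpy above the separated molecules at ωB97M-V/def2-TZVP//B3LYP-D3(BJ)/def2-SVP in the gas phase. Free energy is the next stop, where I find a barrier of 18.3 kcal/mol in free energy (harmonic, 1 atm) above the separated molecules at ωB97M-V/def2-TZVP//B3LYP-D3(BJ)/def2-SVP in the gas phase. The treatment after Grimme gives each vibration an entropy between that of a harmonic oscillator and that of a free rotor, the softer the vibration the closer to the rotor, while zero-point energy and enthalpy stay harmonic. Applied to this saddle point, it yields a barrier of 19.4 kcal/mol in free energy (low modes after Grimme, 1 atm) above the separated molecules at ωB97M-V/def2-TZVP//B3LYP-D3(BJ)/def2-SVP in the gas phase. One switch remains, the standard state. Switching it gives a barrier of 16.4 kcal/mol in free energy (harmonic, 1 M) above the separated molecules at ωB97M-V/def2-TZVP//B3LYP-D3(BJ)/def2-SVP in the gas phase. Beside it stands a barrier of 17.5 kcal/mol in free energy (low modes after Grimme, 1 M) above the separated molecules at ωB97M-V/def2-TZVP//B3LYP-D3(BJ)/def2-SVP in the gas phase.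

Now the zero. So far I have counted from the separated molecules. The reactant end of the path is a minimum of its own, the complex of the two partners. I move the zero there. The step now has a barrier of 12.1 kcal/mol in electronic energy above the complex of the two partners at ωB97M-V/def2-TZVP//B3LYP-D3(BJ)/def2-SVP in the gas phase. The same zero gives a barrier of 13.2 kcal/mol in free energy (low modes after Grimme, 1 atm) above the complex of the two partners at ωB97M-V/def2-TZVP//B3LYP-D3(BJ)/def2-SVP in the gas phase. How far apart do the two zeros lie? Counted from the complex of the two partners the barrier in electronic energy at B3LYP-D3(BJ)/def2-SVP in the gas phase is 7.7 kcal/mol higher than counted from the separated molecules. The depth of the complex is no sharp number here: in a double-zeta basis close partners borrow each other's basis functions, and that lowers both the complex and the transition state by a few kcal/mol against the separated molecules. That leaves the far end of the path, with the ring in place. The path closes with a reaction energy of -70.4 kcal/mol in electronic energy between the minima at the two ends of the path at B3LYP-D3(BJ)/def2-SVP in the gas phase. I end on a reaction energy of -78.3 kcal/mol in electronic energy between the minima at the two ends of the path at ωB97M-V/def2-TZVP//B3LYP-D3(BJ)/def2-SVP in the gas phase.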